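`C[CH2:4][OH:5].c1ccc([C:6](c2ccoc2)=[O:2])cc1>>C[CH:4]=[O:5].c1ccc([C@H:6](c2ccoc2)[OH:2])cc1`

`C[CH2:4][OH:5].c1ccc([C:6](C2CC2)=[O:2])cc1>>C[CH:4]=[O:5].c1ccc([C@H:6](C2CC2)[OH:2])cc1`

Read from left to right, both reactions drawn here are of one class: each is an uncatalysed transfer of two hydrogens from an alcohol to a carbonyl group.

The single change between the two structures is the group on C6, an atom that gains a bond in the reaction: a 3-furyl group in the 3-furyl member, a cyclopropyl group in the cyclopropyl member. The furan ring of the 3-furyl group has five atoms, four carbons and one oxygen, and it is attached through a carbon that has no bond to the ring oxygen. The cyclopropyl group is a ring of three carbons. The rest of the drawing is common to both members. One reactant is ethanol, in which C4 bears a methyl group, H4 and O5, and O5 bears H5. The other reactant is a ketone: C6 is its carbonyl carbon, double-bonded to O2, and it also carries a phenyl ring. Two bonds break, H4-C4 and O5-H5, and two form, H4-C6 and H5-O2. C4-O5 rises to a double bond, and C6-O2 drops to a single bond. Ethanol becomes acetaldehyde in both members. The ketone becomes a secondary alcohol, in which C6 bears the former H4 and O2 bears the former H5: phenyl(3-furyl)methanol in the 3-furyl member, cyclopropyl(phenyl)methanol in the cyclopropyl member.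

For either member a barrier is the height above the separated molecules; one set of geometries, from B3LYP-D3(BJ)/def2-SVP, serves both levels; electronic energy and the gas phase apply to every barrier here; a gap is called only where it is larger than 1.0 kcal/mol.

For the 3-furyl member the barrier at B3LYP/def2-SVP is 30.2 kcal/mol, for the cyclopropyl member it is 29.1 kcal/mol; the cyclopropyl member's is the lower by 1.1 kcal/mol.

At B3LYP-D3(BJ)/def2-SVP the barrier is 23.3 kcal/mol for the 3-furyl member and 22.0 kcal/mol for the cyclopropyl member: the cyclopropyl member has the lower barrier, by 1.3 kcal/mol.

From B3LYP/def2-SVP to B3LYP-D3(BJ)/def2-SVP the 3-furyl member's barrier moves by -6.9 kcal/mol and the cyclopropyl member's by -7.1 kcal/mol: the gap (the cyclopropyl member's barrier less the 3-furyl member's) goes from -1.1 kcal/mol to -1.3 kcal/mol and so moves by 0.2 kcal/mol.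

Over 271 counted pairs, made of 267 reactions of this class, the sizes of the moves have these medians: 5.4 kcal/mol for a barrier, 0.6 kcal/mol for a gap; for eight of ten gaps the move is 1.1 kcal/mol or less; 164 of the pairs have a gap that is called at B3LYP/def2-SVP: at B3LYP-D3(BJ)/def2-SVP the order is kept in 131 of these, turned round in none and too close to call in 33; the class's count takes in this pair too.

Where a further pair of the class comes in, the gap at B3LYP/def2-SVP stands for the gap at B3LYP-D3(BJ)/def2-SVP, give or take 1.1 kcal/mol in eight cases of ten; a barrier by itself moves by 5.4 kcal/mol in the median, at least twice as far as a gap (0.6 kcal/mol); the 1.1 kcal/mol comes from the spread of the gaps' moves and says nothing of the error of either level.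

Worked on this pair: a move of 0.2 kcal/mol, within the allowance of 1.1 kcal/mol; the cyclopropyl member has the lower barrier at B3LYP/def2-SVP and at B3LYP-D3(BJ)/def2-SVP alike: the order holds.

How often such an estimate holds was counted on some computed cases of the class; for further cases it may hold less often.

On the same geometries the more reliable ωB97M-V/def2-TZVP gives barriers of 31.3 kcal/mol for the 3-furyl member and 30.3 kcal/mol for the cyclopropyl member.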